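`CC[B:2](CC)[CH2:6]/[CH:8]=[CH:7]/OC>>CC[B:2](CC)[C@@H:7](OC)[CH:8]=[CH2:6]`

`CC[B:2](CC)[CH2:6]/[CH:8]=[CH:7]/OC(F)(F)F>>CC[B:2](CC)[C@@H:7](OC(F)(F)F)[CH:8]=[CH2:6]`

As drawn, from left to right, either reaction is a 1,3-borotropic shift of an allylboron compound.

The methoxy member and the trifluoromethoxy member share a diethylboron unit: B2 carries two ethyl groups, and these stay on it from reactant to product. In each reactant B2 also holds the methylene carbon C6, which begins a chain of three carbons, C6, C8 and C7, with a double bond drawn between C8 and C7. Each reactant is thus an allylboron compound whose other chain end bears an oxygen atom, an enol ether as well. Across the arrow, B2-C7 forms and B2-C6 breaks, while C8-C7 drops to a single bond and C6-C8 rises to a double bond. The one group that is changed stands on C7, the atom that gains the bond to boron: a methoxy group in the methoxy member, a trifluoromethoxy group in the trifluoromethoxy member. Its oxygen atom is bonded directly to C7 on both sides of the arrow, and the three fluorines lie on the outer carbon of the group. In each product C7 carries B2, that oxygen, C8 and one hydrogen, and is drawn with a defined configuration, while C8 and C6 make up a terminal vinyl group.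

Two barriers that lie 1.0 kcal/mol or less apart count as too close to call; a barrier means, for both members, the height above the reactant at its lowest located minimum; both kinds of energy are computed on one set of geometries, optimised at B3LYP-D3(BJ)/def2-SVP, with the harmonic frequencies from there; all barriers here come from one level, B3LYP-D3(BJ)/def2-SVP, in the gas phase; a free energy here means 298.15 K and an ideal gas at 1 atm for every molecule.

The methoxy member comes to a barrier of 17.9 kcal/mol in electronic energy, the trifluoromethoxy member to one of 14.5 kcal/mol; the gap is 3.4 kcal/mol, and the lower barrier is the trifluoromethoxy member's.

In free energy, the methoxy member has a barrier of 21.3 kcal/mol and the trifluoromethoxy member one of 17.4 kcal/mol; the gap is 3.9 kcal/mol, and the lower barrier is the trifluoromethoxy member's.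

The methoxy member's barrier moves by +3.4 kcal/mol from electronic energy to free energy, the trifluoromethoxy member's by +2.9 kcal/mol; with its sign, as the trifluoromethoxy member's barrier less the methoxy member's, the gap reads -3.4 kcal/mol and then -3.9 kcal/mol: a move of 0.5 kcal/mol.

Across 130 counted pairs of 95 reactions in this class, the same change of the kind of energy moves a barrier by 2.2 kcal/mol in the median and a pair's gap by 0.5 kcal/mol, sizes without sign; eight of ten gaps move by 0.9 kcal/mol or less; among the 88 pairs with a called gap in electronic energy the order is the same in free energy for 82, the other way round for none and too close to call for 6; this pair is among those counted.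

Where a further pair of the class comes in, the gap in electronic energy stands for the gap in free energy, give or take 0.9 kcal/mol in eight cases of ten; a single barrier is another matter: its median move, 2.2 kcal/mol, is at least twice the gap's, 0.5 kcal/mol; the 0.9 kcal/mol comes from the spread of the gaps' moves and says nothing of the error of the harmonic treatment.

With 0.5 kcal/mol, the move of this pair's gap lies within the allowance of 0.9 kcal/mol; the trifluoromethoxy member has the lower barrier in electronic energy and in free energy alike: the order holds.

How often such an estimate holds was counted on some computed cases of the class; for further cases it may hold less often.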